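How far along its path does the saddle point of this step lie, and does the step go with its class?

Let us begin with the bonds that have to be made and broken, and read them off the reaction as drawn: `O=[C:4]=[CH:3]/[CH:5]=[C:8](/OC(F)(F)F)[CH:6]=[CH2:1]>>O=[C:4]1[CH2:1][CH:6]=[C:8](OC(F)(F)F)[CH:5]=[CH:3]1`. One bond has to be made, C4-C1, between the ketene carbon C4 and the methylene end C1. No bond has to be broken outright, and five bonds change their order instead.

As drawn, from left to right, this step is a six-electron ring closure of a dienylketene to a cyclohexa-2,4-dienone.

Now go through the reactant atom by atom. Its plain structure is `C=C/C(=C\C=C=O)OC(F)(F)F`, an open chain of six carbons, and the labels run along it in the order C4, C3, C5, C8, C6, C1. The oxygen of the ketene sits on C4, which carries no hydrogen. C4 is double-bonded to C3, C3 is single-bonded to C5, C5 is double-bonded to C8, C8 is single-bonded to C6, and C6 is double-bonded to C1. C3, C5 and C6 each carry one hydrogen, and C1 carries two. The one substituent on the chain is the trifluoromethoxy group, joined through its oxygen to C8. That carbon is the neighbour of C5 and of C6, and C6 is the carbon next to the methylene end C1.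

Now follow the bonds along the chain. C4-C1 forms, so a ring closes. C4-C3 drops to a single bond. C3-C5 rises to a double bond. C5-C8 drops to a single bond. C8-C6 rises to a double bond. C6-C1 drops to a single bond. No hydrogen moves, so C1 is still a methylene carbon in the product, now a ring member between C4 and C6.

The product is `O=[C:4]1[CH:3]=[CH:5][C:8](OC(F)(F)F)=[CH:6][CH2:1]1`, a six-membered ring made of C4, C1, C6, C8, C5 and C3. The oxygen on C4 is now the oxygen of a ring ketone. The trifluoromethoxy group stays on C8, which is now a ring carbon double-bonded to C6.

At B3LYP-D3(BJ)/def2-SVP in the gas phase: electronic energies, counted from the minimum at the reactant end of the path; a bond's progress is the share made of its change in Wiberg bond order between the path's two ends. The step has a barrier of 7.4 kcal/mol and a reaction energy of -28.4 kcal/mol. The saddle point in numbers: C4-C1 2.22 Å (bond order 0.28). The forming bond has come 28% of its way at the saddle point; the 94 steps of its class computed alike show a median of 28%, eight of ten between 25% and 29%: this step lies at that median. Of these steps the half with a reaction energy of -28.2 kcal/mol or under has its saddle points at a median of 27%, the other half at 28%: within a point of each other: in this class the two halves do not part; this step is of the more downhill half. Beside two other classes computed alike, from the most downhill on, each with its median reaction energy and the median of how far the bonds have come at its saddle points: 166 steps of the kind a 1,3-dipolar cycloaddition of a nitrile ylide to an alkene: -61.9 kcal/mol, 23%; this step's own class, 94 steps: -28.2 kcal/mol, 28%; 45 steps of the kind a loss of dihydrogen from a cyclohexa-1,4-diene to an arene: -3.4 kcal/mol, 47%. Within 3 points of the median of this step's class: there lie eight of ten or more of its steps, and so much a next step of the class has to allow for. At the more reliable ωB97M-V/def2-TZVP the median reaction energy for the 1,3-dipolar cycloaddition of a nitrile ylide to an alkene would be about -70 kcal/mol in place of -61.9 kcal/mol.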